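I begin at the reactant end of the path, with this anion: `C[C:7](C)(c1ccccc1)[C:6](=O)[N-:3][Br:8]`. I read it atom by atom. C7 is a quaternary carbon. It carries two methyl groups and a phenyl ring, and its fourth bond goes to C6. C6 is a carbonyl carbon. Its other single bond goes to N3. N3 bears the formal negative charge, and it holds Br8. Now the step as drawn: `C[C:7](C)(c1ccccc1)[C:6](=O)[N-:3][Br:8]>>C[C:7](C)(c1ccccc1)[N:3]=[C:6]=O.[Br-:8]`. As drawn, from left to right, this step is a Hofmann rearrangement of an N-haloamide anion to an isocyanate and a halide ion.

I compare the two sides, bond by bond. On the left C7 is joined to C6. On the right C7 is joined to N3. So C7-N3 forms and C7-C6 breaks. Br8 stands on N3 on the left and alone as an ion on the right. So N3-Br8 breaks. That makes one bond formed and two broken. C6 keeps its oxygen. C6-N3 rises to a double bond, and the new group on C7 is the chain of N3, C6 and oxygen in `CC(C)(N=C=O)c1ccccc1`. The formal negative charge stands on Br8 in `[Br-]`.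

I fix the conventions now. Unless the sentence names something else, read every energy as electronic energy at B3LYP-D3(BJ)/ma-def2-SVP (with p functions on hydrogen) in a conductor-like polarizable continuum model of water and every barrier as measured from the minimum at the reactant end of the path; the geometries were optimised in that medium too. Bond orders are Wiberg bond orders in the IAO basis.

Now I look at the three bonds on my list: C7-N3, C7-C6 and N3-Br8. The point at 3% of the stretch of the path in which the bonds change has an electronic energy at B3LYP-D3(BJ)/ma-def2-SVP (with p functions on hydrogen) in a conductor-like polarizable continuum model of water of 5.7 kcal/mol above the minimum at the reactant end of the path, with 2.41 Å for C7-N3 (bond order 0.03), 1.64 Å for C7-C6 (0.82), 2.15 Å for N3-Br8 (0.82). I keep my eye on N3, the atom that has to trade Br8 for C7.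

Where does the transition state lie? The transition state lies at 31% of the stretch of the path in which the bonds change. What do C7-N3, C7-C6 and N3-Br8 look like at that point? The point at 31% of the stretch of the path in which the bonds change has an electronic energy at B3LYP-D3(BJ)/ma-def2-SVP (with p functions on hydrogen) in a conductor-like polarizable continuum model of water of 14.1 kcal/mol above the minimum at the reactant end of the path, with 2.27 Å for C7-N3 (bond order 0.19), 1.88 Å for C7-C6 (0.47), 2.48 Å for N3-Br8 (0.37).

How high is the barrier? The climb comes out as a 14.1 kcal/mol barrier above the minimum at the reactant end of the path, in electronic energy at B3LYP-D3(BJ)/ma-def2-SVP (with p functions on hydrogen) in a conductor-like polarizable continuum model of water. Beside it stands a 20.3 kcal/mol barrier above the minimum at the reactant end of the path, in electronic energy at ωB97M-V/def2-TZVP//B3LYP-D3(BJ)/ma-def2-SVP (with p functions on hydrogen) in a conductor-like polarizable continuum model of water.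

How far have the bonds come at the transition state? The three forming and breaking bonds have made 42% of their change in bond order at the transition state, on average: by that measure (under 40% early, over 60% late) it is central; where it lies on the way, in per cent of the stretch, is another measure.

Do the bonds change together or one after the other? Along the path C7-N3 lags behind C7-C6, and along the path C7-N3 lags behind N3-Br8. Along the path the bonds change in one stage.

I take C7-N3, C7-C6 and N3-Br8 once again. The point at 100% of the stretch of the path in which the bonds change has an electronic energy at B3LYP-D3(BJ)/ma-def2-SVP (with p functions on hydrogen) in a conductor-like polarizable continuum model of water of 30.1 kcal/mol below the minimum at the reactant end of the path, with 1.52 Å for C7-N3 (bond order 0.85), 2.25 Å for C7-C6 (0.04), 3.24 Å for N3-Br8 (0.01). The point at 100% of that stretch is not the path's end: its energy stands 17.0 kcal/mol above the minimum at the product end of the path. The step has a -47.1 kcal/mol reaction energy between the minima at the two ends of the path, in electronic energy at B3LYP-D3(BJ)/ma-def2-SVP (with p functions on hydrogen) in a conductor-like polarizable continuum model of water.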